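In `C[C:7](=[CH:1]/O)/[C:8](N)=[CH:2]/N>>C[C:7]1=[C:8](N)[CH:2](N)[CH:1]1O`, the bond to be made is C1-C2, and the bonds to be altered are C8-C2, C8-C7 and C7-C1. The class of this step gathers steps that start from one molecule, drawn from a public data set and recomputed alike, in each of which, as here, a carbon-carbon bond forms, a carbon-carbon single bond becomes a double bond and two carbon-carbon double bonds become single bonds. Membership goes by the changing bonds and by which of them share an atom, not by what else the molecule bears; the largest member has 10 non-hydrogen atoms. The reactant is an open-chain diene whose four-carbon backbone runs C1, C7, C8, C2, with the double bonds C7-C1 and C8-C2 joined by the single bond C8-C7. The chain end C1 bears a hydroxyl group and one hydrogen, and the other chain end, C2, bears an amino group and one hydrogen. Of the two inner carbons, C7 carries a methyl group and C8 a second amino group. The drawing fixes the configuration of both double bonds of the reactant. C1-C2 forms between the two chain ends, C7-C1 and C8-C2 each drop to a single bond, and C8-C7 rises to a double bond. At the saddle point the reacting atoms form a ring of four atoms. The product is a cyclobutene: new in it are the four-carbon ring closed by C1-C2 and the double bond C8-C7, which links the methyl-bearing and amino-bearing ring carbons. C1 and C2 are now saturated neighbours, each with its hydrogen and its original group. The geometries come from B3LYP-D3(BJ)/def2-SVP; the barriers, electronic energies in the gas phase, count from the minimum at the reactant end of the path. At B3LYP/def2-SVP this step's barrier is 40.7 kcal/mol, at B3LYP-D3(BJ)/def2-SVP 40.5 kcal/mol: a move by -0.2 kcal/mol. Eight of ten of the 388 steps of its class computed alike show a move between -1.2 kcal/mol and +0.1 kcal/mol, with a median of -0.5 kcal/mol: this step lies inside that span. From B3LYP/def2-SVP to B3LYP-D3(BJ)/def2-SVP the class hardly moves in the median, by -0.5 kcal/mol; a next step of this class computed alike is best given the allowance: 0.7 kcal/mol around its barrier at B3LYP/def2-SVP with the median added, which held for eight of ten or more of the counted steps. With nothing added this step's barriers at B3LYP/def2-SVP and at B3LYP-D3(BJ)/def2-SVP lie 0.2 kcal/mol apart; with the median added the sum reads 40.2 kcal/mol and misses by 0.3 kcal/mol: within the allowance; on this step the median added makes the miss larger, not smaller. This step belongs to the 388 steps counted.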